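I start with the drawing: `N#C[C:2]1=[C:10](C#N)[C@H:1]2[CH2:7][CH2:6][C@@H:9]1[CH:4]=[C:8]2c1ccco1>>N#C[c:2]1[c:10](C#N)[cH:1][c:8](-c2ccco2)[cH:4][cH:9]1.[CH2:7]=[CH2:6]`. The forecaster pictured the two-carbon bridge leaving in one go as ethylene. The six-membered ring left behind would become an arene. As drawn, from left to right, this step is a retro-Diels-Alder loss of an alkene from a bicyclooctadiene to an arene.

Now I read the atoms. C1 and C9 are the bridgeheads. C7 is bonded to C1, and C6 is bonded to C9. Those two bonds, C1-C7 and C9-C6, break. The bridge is C7 and C6, and C6-C7 rises to a double bond. Counted around, C1, C10, C2, C9, C4 and C8 form the six-membered ring that stays. Its drawn double bonds are C10-C2 and C4-C8. The two cyano groups stand on C2 and C10. The furyl group stands on C8. C8 is double-bonded to C4, and C4 is bonded to C9. That is all the drawing gives me.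

I take the questions in a fixed sequence: height, lengths, position.

Height. The forecaster reasoned that two single bonds would have to break in a cyclic six-electron reorganization. It expected the cyano groups to help the bridgeheads as the bonds loosened. It judged that neither those groups nor the furyl group would lower the barrier dramatically. The forecaster concluded that the intrinsic cost would remain.

Lengths. The forecaster expected both breaking bonds to reach much the same length at the saddle. It reasoned that the furyl group would conjugate with the system growing on the C9 side. It expected C9-C6 to be a little longer than C1-C7.

Position. The forecaster reasoned that forming the new arene ring would give a strong exothermic push. It concluded that this push and the intrinsic cost would together place the transition state in the centre.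

I have those three commitments. Now I go to the calculation, and the height of the climb comes up for checking. Unless something else is named, an energy here is an electronic energy at ωB97X-D/def2-TZVP on geometries from B3LYP-D3(BJ)/def2-SVP in the gas phase, and a barrier is counted from the reactant at its lowest located minimum. On the geometries optimised at B3LYP-D3(BJ)/def2-SVP, the saddle point's and those of the minima on both sides, the barrier in electronic energy above the reactant at its lowest located minimum in the gas phase comes to 31.0 kcal/mol at B3LYP-D3(BJ)/def2-SVP, 30.8 kcal/mol at B3LYP-D3(BJ)/6-31G(d), 28.5 kcal/mol at B3LYP-D3(BJ)/def2-TZVP, 33.8 kcal/mol at M06-2X/def2-TZVP and 37.5 kcal/mol at ωB97X-D/def2-TZVP. The blind forecast of 38.0 kcal/mol for the barrier in electronic energy above the reactant at its lowest located minimum at ωB97X-D/def2-TZVP//B3LYP-D3(BJ)/def2-SVP in the gas phase came out 0.5 kcal/mol too high, which counts as a hit.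

Next I look at the saddle point itself. It carries a single imaginary frequency of 536i cm-1, and the path runs in one stage.

I take the bridge bond on C1. The optimised structures have C1-C7 at 1.57 Å at the reactant end of the path and C1-C7 at 2.08 Å at the transition state. The forecast of 2.20 Å for C1-C7 came out 0.12 Å too long, which counts as a hit.

Then the bridge bond on C9. The calculation has C9-C6 at 1.57 Å at the reactant end of the path and C9-C6 at 2.15 Å at the transition state. The forecast of 2.26 Å for C9-C6 came out 0.11 Å too long, which counts as a hit.

How is the motion shared in the imaginary mode? C1-C7 makes up 55% of the stretching of the two breaking bonds in the imaginary mode, and C9-C6 makes up 45% of the stretching of the two breaking bonds in the imaginary mode.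

Bond orders are what I need for the last question. By bond order is meant the Wiberg bond order in the IAO basis, by charge the IAO charge, at B3LYP-D3(BJ)/def2-SVP. The bond order of C1-C7 at the transition state, 0.48, and that of C9-C6, 0.43, are about the same. Between the bridge carbons I find a C6-C7 bond order of 1.43 at the transition state. In the ring I read a C10-C2 bond order of 1.46 and a C4-C8 bond order of 1.55.

How far along is the change at the saddle? C1-C7 has made 50% of its change in bond order, and C9-C6 has made 55% of its change in bond order. The two breaking bonds have made 52% of their change in bond order on average, with a synchronicity of 0.95 at the transition state. The blind forecast that the transition state would be central holds: the transition state is central.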